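`c1cccc(OC)c1/C=C/c1cc(=O)[c:9]([O-:7])c[nH]1.[CH3:8][Cl:3]`

Take the two bonds O7-C8 and C8-Cl3 in this reaction: `c1cccc(OC)c1/C=C/c1cc(=O)[c:9]([O-:7])c[nH]1.[CH3:8][Cl:3]>>c1ccc(OC)c(c1)/C=C/c1[nH]c[c:9](c(c1)=O)[O:7][CH3:8].[Cl-:3]`. O7-C8 forms and C8-Cl3 breaks. As drawn, the step is a substitution of halide by an aryloxide.

What sits around the reacting atoms? In the substrate, O7 carries the negative charge as drawn and is bonded to C9, a carbon of a six-membered ring. That ring holds a nitrogen bearing a hydrogen and, on the carbon next to C9, a carbonyl group. Another ring carbon carries an alkene link to a benzene ring with a methoxy group. In the chloromethane, C8 bears three hydrogens besides Cl3.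

Now you have some questions to put. How long are the two bonds at the transition state, and at what angle do O7, C8 and Cl3 stand? Which partner gives up charge? How high does the barrier lie, and where does the step end?

Look at the reactant side: the chloromethane has C8-Cl3 of length 1.82 Å at the path's reactant end. The computed saddle point has O7-C8 measuring 2.02 Å and C8-Cl3 at 2.19 Å at the saddle, with O7-C8-Cl3 at 179° at the saddle. On the other side, the product has an O7-C8 separation of 1.41 Å in the path's last minimum.

Bond orders come next, and here GFN2-xTB gave the Wiberg bond orders and the charges. The calculation gives O7-C8 with a bond order of 0.36 at the saddle and C8-Cl3 with a bond order of 0.53. And what about C9-O7, the link between the ring and the oxygen? You find C9-O7 with a bond order of 1.36.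

Which partner gives electrons? The substrate has given up charge at the saddle point, and the chloromethane has taken up charge at the transition state.

Now for the energies: counting starts at the isolated molecules, in gas-phase free energy (298 K, 1 atm, Grimme's treatment of low modes), except where stated. The source of the structures and energies is a neural network potential named OrbMol v2. How high does the barrier lie? The calculation shows a 14.5 kcal/mol barrier. And where does the step end? It comes out with a -9.0 kcal/mol reaction energy, between the separated, relaxed molecules of the two sides. A single starting conformer lies behind the barrier. The potential was built to copy ωB97M-V in def2-TZVPD.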